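What can be read off the structures before any number is asked for? The reactant `[CH3:3][n:2]1[cH:6][cH:7][cH:5][c:1]1N` is a five-membered ring in which N2 bears the methyl carbon C3, and the neighbouring ring carbon C1 bears an amino group. In the product `[CH3:3][C@@:1]1(N)[CH:5]=[CH:7][CH:6]=[N:2]1` the methyl group and the amino group both sit on C1, which has four single bonds. So C3-C1 forms and C3-N2 breaks. C3, N2 and C1 make up a ring of three atoms at the saddle point. The drawn product has two double bonds in the ring, one of them between N2 and C6.

What would one guess from this alone? The forecaster reasoned that the product gives up the stabilisation of the delocalised ring, so the saddle point should lie high. It reasoned that a methyl group is a poor migrating group, because it could not spread positive character over the bridging carbon. The amino group on C1 was expected to help somewhat by pushing electron density onto C1. The forecaster pictured an almost symmetric bridge, with the new carbon-carbon contact expected to be the shorter of the two. It argued that the stretched carbon-nitrogen bond would have given up a greater share of its bond order than the new bond would have won.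

Whose numbers are these, and of what kind?

The data set of Grambow, Pattanaik and Green gives the saddle point and the energies at B97-D3/def2-mSVP: electronic energies with zero-point energy in the gas phase, each side as the set optimised it. Ours, at B3LYP-D3(BJ)/def2-SVP on the set's geometries, are the bond orders (Wiberg, IAO basis), the IAO charges and any energy named at that level. The set checked that the motion of the imaginary mode fits the bonds that change, and it reports no path followed down from the saddle point.

How long are the two partial bonds? The calculation gives 2.10 Å for C3-C1 and 1.99 Å for C3-N2 at the transition state. The guess that the new carbon-carbon contact would be the shorter of the two does not hold. On the new bond: the forecast of 2.02 Å for C3-C1 is 0.08 Å shorter than the calculated value and counts as a hit. On the old one: the forecast of 2.10 Å for C3-N2 is 0.11 Å longer than the calculated value and counts as a hit.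

Lengths alone do not say how far a bond has changed, and bond orders have to be asked. On the shares: C3-C1 stands at 37% of its change in bond order, and C3-N2 stands at 56% of its change in bond order. On the two changing bonds: the blind forecast that C3-N2 would be further along than C3-C1 at the transition state holds: at the transition state, C3-C1 is less advanced than C3-N2. Where does the saddle point stand between the two sides? On average, the two forming and breaking bonds have made 46% of their change in bond order on average at the transition state, and the transition state is central.

Is the motion at the saddle point of one kind only? The calculation gives a single imaginary frequency of 621i cm-1.

Does charge build up on the three reacting atoms? At nitrogen the calculation gives N2 with a charge of -0.08 e in the reactant and N2 with a charge of -0.26 e at the transition state. The methyl carbon appears as C3 with a charge of -0.28 e in the reactant and C3 with a charge of -0.31 e at the transition state.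

Only now, how high is the climb? The calculation gives a barrier of 53.4 kcal/mol above the reactant. On this height: the blind forecast of 65.0 kcal/mol for the barrier lies 11.6 kcal/mol over the calculated value. How do the two sides compare? The calculation gives a reaction energy of 11.9 kcal/mol. For the way back it gives a reverse barrier of 41.5 kcal/mol above the product.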